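The bonds to be made and broken, named by their atom labels, are read from `O=c1o[cH:5][cH:4][cH:2][c:3]1C(F)(F)F.C[C:9]#[C:7]C=O>>C[C:9]1=[C:7](C=O)[C@@:3]2(C(F)(F)F)C(=O)O[C@@H:5]1[CH:4]=[CH:2]2`. As drawn, from left to right, this step is a Diels-Alder reaction of a 2-pyrone with an alkyne. Two bonds have to be made, C3-C7 and C5-C9, and as drawn none is broken; the other changes are changes of bond order. The ring of `O=c1o[cH:5][cH:4][cH:2][c:3]1C(F)(F)F` holds six atoms: the ring oxygen, the unlabelled carbonyl carbon, and the four carbons C3, C2, C4 and C5 in sequence. C3 is bonded to the carbonyl carbon and bears the trifluoromethyl group. C5 is bonded to the ring oxygen and bears a hydrogen, and C2 and C4 each bear a hydrogen as well. In one Kekulé form, the ring has double bonds at C3-C2 and C4-C5, joined by the single bond C2-C4. In `C[C:9]#[C:7]C=O`, the triple bond is C7-C9, with a formyl group on C7 and a methyl group on C9. C3-C7 forms between the carbon with the trifluoromethyl group and the carbon with the formyl group. C5-C9 forms between the carbon with the ring oxygen and the carbon with the methyl group. C3-C2 drops to a single bond, as does C4-C5, and C2-C4 rises to a double bond. C7-C9 is a double bond in the product. In `C[C:9]1=[C:7](C=O)[C@:3]2(C(F)(F)F)[CH:2]=[CH:4][C@H:5]1OC2=O`, the two new bonds close a bridged bicyclic lactone with C3 and C5 as bridgeheads. Three bridges of two atoms each link them: C2 and C4, C7 and C9, and the carbonyl carbon with the ring oxygen. Geometries from B3LYP-D3(BJ)/def2-SVP; on them electronic energies in the gas phase, barriers from the separated molecules. This step's barrier reads 29.7 kcal/mol at B3LYP/def2-SVP and 19.6 kcal/mol at B3LYP-D3(BJ)/def2-SVP, a move by -10.1 kcal/mol. Over 30 steps of the class, computed alike, that change has a median of -10.4 kcal/mol; its middle eight tenths run from -11.1 kcal/mol to -9.5 kcal/mol: this step lies inside that span. What to allow for on a next step of this class computed alike: 0.9 kcal/mol around the barrier at B3LYP/def2-SVP with the class's median added, as in eight of ten or more of these steps. On this step itself 29.7 kcal/mol with the median added gives 19.3 kcal/mol, 0.3 kcal/mol from the 19.6 kcal/mol at B3LYP-D3(BJ)/def2-SVP: within that allowance; taken as it is, the barrier at B3LYP/def2-SVP misses that at B3LYP-D3(BJ)/def2-SVP by 10.1 kcal/mol; this step is one of the 30 steps counted.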